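The step is drawn as `C=C/[CH:2]=[C:5](c1ncco1)\[CH:8]=[CH:7]/[CH3:4]>>C=C[CH2:2]/[C:5](c1ncco1)=[CH:8]\[CH:7]=[CH2:4]`. The hydrogen H4 sits on the methyl carbon C4, and C4 is attached to C7 of the double bond between C7 and C8. C8 is bonded to C5, which carries the oxazole ring and is doubly bonded to C2. C2 bears the vinyl group. The oxazole ring therefore sits on the carbon next to C2, the atom that receives H4, and the vinyl group sits on C2 itself.

As drawn, from left to right, this step is a [1,5]-sigmatropic hydrogen shift.

As drawn, the H4-C4 bond breaks and the H4-C2 bond forms. In the same step C4-C7 and C8-C5 rise to double bonds, and C7-C8 and C5-C2 drop to single bonds.

The forecaster reasoned that H4 must be shared between two carbons at the saddle point. It thought that the chain must fold into a near-planar ring. The forecaster expected delocalization from the oxazole ring and the vinyl group to trim the barrier a little. It reasoned that this trim would stay small, since the shift should be concerted and weakly polar. On the energy of the step, the forecaster judged that the product would lose conjugation, with the vinyl group cut off from the diene that bears the oxazole ring. It thought that the new methylene end at C4 would be less stabilized than the alkyl-substituted alkene it replaces. The forecaster concluded that the step should be uphill.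

The barrier of one saddle point can be quoted as several numbers, each of them correct. For the energies that come next, unless the sentence names something else, read every energy as electronic energy at ωB97M-V/def2-TZVP on geometries from B3LYP-D3(BJ)/def2-SVP in the gas phase and every barrier as measured from the reactant at its lowest located minimum. The calculation gives a 41.2 kcal/mol barrier at ωB97M-V/def2-TZVP//B3LYP-D3(BJ)/def2-SVP in the gas phase, in electronic energy, above the reactant at its lowest located minimum. The blind forecast of 34.0 kcal/mol for the barrier in electronic energy above the reactant at its lowest located minimum at ωB97M-V/def2-TZVP//B3LYP-D3(BJ)/def2-SVP in the gas phase proved 7.2 kcal/mol too low.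

Where the count begins is a choice of its own. A second starting point stands beside the first, with a 36.1 kcal/mol barrier at ωB97M-V/def2-TZVP//B3LYP-D3(BJ)/def2-SVP in the gas phase, in electronic energy, above the minimum at the reactant end of the path.

The level of theory is varied next. Level after level on the same structures (the saddle point and the minima on both sides, from B3LYP-D3(BJ)/def2-SVP), the barrier in electronic energy above the reactant at its lowest located minimum in the gas phase reads 37.5 kcal/mol at B3LYP-D3(BJ)/def2-SVP, 39.0 kcal/mol at B3LYP-D3(BJ)/def2-TZVP, 41.1 kcal/mol at M06-2X/6-31G(d), 41.4 kcal/mol at M06-2X/def2-TZVP and 41.2 kcal/mol at ωB97M-V/def2-TZVP. Three shifts belong to this comparison. With B3LYP-D3(BJ)/def2-SVP as the reference, B3LYP-D3(BJ)/def2-TZVP//B3LYP-D3(BJ)/def2-SVP gives a barrier, counted from the reactant at its lowest located minimum, that is 1.5 kcal/mol higher, in electronic energy in the gas phase. In the same way, with B3LYP-D3(BJ)/def2-SVP as the reference, M06-2X/6-31G(d)//B3LYP-D3(BJ)/def2-SVP gives a barrier, counted from the reactant at its lowest located minimum, that is 3.6 kcal/mol higher, in electronic energy in the gas phase. Likewise, with B3LYP-D3(BJ)/def2-SVP as the reference, M06-2X/def2-TZVP//B3LYP-D3(BJ)/def2-SVP gives a barrier, counted from the reactant at its lowest located minimum, that is 3.9 kcal/mol higher, in electronic energy in the gas phase.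

The medium is the last thing varied. At B3LYP-D3(BJ)/def2-SVP, in electronic energy, a conductor-like polarizable continuum model of acetonitrile in place of the gas phase moves the barrier, counted from the reactant at its lowest located minimum, by 0.4 kcal/mol: the two values count as about the same, and at B3LYP-D3(BJ)/def2-SVP, in electronic energy, the SMD (solvation model based on density) continuum model of acetonitrile in place of the gas phase moves the barrier, counted from the reactant at its lowest located minimum, by 0.5 kcal/mol: the two values count as about the same. With the other solvent, at B3LYP-D3(BJ)/def2-SVP, in electronic energy, a conductor-like polarizable continuum model of toluene in place of the gas phase moves the barrier, counted from the reactant at its lowest located minimum, by 0.2 kcal/mol: the two values count as about the same, and at B3LYP-D3(BJ)/def2-SVP, in electronic energy, the SMD (solvation model based on density) continuum model of toluene in place of the gas phase moves the barrier, counted from the reactant at its lowest located minimum, by 0.3 kcal/mol: the two values count as about the same.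

The step leads to a reaction energy of 2.4 kcal/mol at ωB97M-V/def2-TZVP//B3LYP-D3(BJ)/def2-SVP in the gas phase, in electronic energy, between the reactant and the product, each at its lowest located minimum. The blind forecast of 6.0 kcal/mol for the reaction energy in electronic energy between the reactant and the product, each at its lowest located minimum at ωB97M-V/def2-TZVP//B3LYP-D3(BJ)/def2-SVP in the gas phase proved 3.6 kcal/mol too high. The step also shows a reaction energy of -0.3 kcal/mol at ωB97M-V/def2-TZVP//B3LYP-D3(BJ)/def2-SVP in the gas phase, in electronic energy, between the minima at the two ends of the path. The same step carries a reaction energy of 1.4 kcal/mol at B3LYP-D3(BJ)/def2-SVP in the gas phase, in electronic energy, between the minima at the two ends of the path.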